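Let us begin with what the forecaster could see, and what it could not. It had the structures, the bonds that change, the level and the medium. It had no energy, no length and no charge from the calculation. So take the same seat and read the step with me: `COC(=O)[N-:5]/[N+:3](C)=[N:1]/C.N#CC[CH:9]=[CH2:8]>>COC(=O)[N:5]1[N:3](C)[N:1](C)[CH2:8][C@@H:9]1CC#N`.

The step drawn here, read from left to right, is a 1,3-dipolar cycloaddition of an azimine to an alkene.

Partner A is `C/[N:1]=[N+:3](\C)[N-:5]C(=O)OC`, which bears N1, N3 and N5, and partner B is `[CH2:8]=[CH:9]CC#N`, which bears C8 and C9. Now read partner A from one end to the other. N5 carries the formal negative charge and the ester group. N3, in the middle, carries the formal positive charge and a methyl group, and it is drawn with a double bond to N1. N1 carries the other methyl group. In partner B, C8 is the methylene end of the double bond, and C9 bears the cyanomethyl group. Which bonds must form? Two bonds form, N1-C8 and N5-C9. In the drawing, N1-N3 drops to a single bond and C8-C9 drops to a single bond. The product, `COC(=O)[N:5]1[C@@H:9](CC#N)[CH2:8][N:1](C)[N:3]1C`, holds a five-membered ring of N5, N3, N1, C8 and C9.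

What would you forecast from that drawing alone? The forecaster reasoned that the differing character of the two ends of the dipole should give two partial bonds of unequal length. It expected the bond from N1 to the terminal carbon C8 to be the further advanced. The forecaster thought that N5 should lag because the ester group would make it less nucleophilic. It reasoned that N5 would also have to approach the branched carbon C9. The forecaster concluded that partial bonds this long, in a ring still unlike its final geometry, would place the transition state early on the path. And the barrier? The forecaster judged that it should reflect an unactivated alkene and a dipole of this type. It also expected the dipole to lose some of its conjugation to the ester group in the product.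

Now to the calculation, and to the geometry of the saddle point, which is the exo one, with the reacting atoms in a ring of five atoms. How long is the bond to the terminal carbon? The optimised structure has N1-C8 at 2.10 Å at the transition state. The forecast of 2.15 Å for N1-C8 came out 0.05 Å too long, which counts as a hit. And the bond from N5 to the branched carbon? The computed geometry has N5-C9 at 2.13 Å. The forecast of 2.30 Å for N5-C9 came out 0.17 Å too long. Follow the path on to the ring, and you meet N1-C8 at 1.46 Å at the product end of the path and N5-C9 at 1.47 Å.

Lengths are one measure, and here comes a second. The charges are IAO charges and the bond orders are of Wiberg's kind, in the IAO basis, at B3LYP-D3(BJ)/def2-SVP. Where do the two forming bonds stand? The saddle point has N1-C8 with a bond order of 0.40 at the transition state and N5-C9 with a bond order of 0.34. And the bonds of the old skeletons? You read N1-N3 with a bond order of 1.33, C8-C9 with a bond order of 1.50 and N3-N5 with a bond order of 1.21. How far has the change gone? N1-C8 has made 40% of its change in bond order, and N5-C9 has made 35% of its change in bond order. The two forming bonds have made 38% of their change in bond order on average, with a synchronicity of 0.93 at the transition state. The blind forecast that the transition state would be early holds: this is an early transition state. What does the whole path look like? Along the path the bonds change in one stage.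

How much charge has moved between the partners? Partner A has taken up 0.04 e of charge at the transition state, and partner B has given up 0.04 e of charge at the transition state. Atom by atom, set -0.33 e on N5 at the reactant end of the path beside -0.26 e on N5 at the transition state. On the carbon that N5 bonds to, set -0.09 e on C9 at the reactant end of the path beside -0.07 e on C9 at the transition state. What about the frontier orbitals? The gap from the HOMO of partner A to the LUMO of partner B at B3LYP-D3(BJ)/def2-SVP, 6.0 eV, and the gap from the HOMO of partner B to the LUMO of partner A at B3LYP-D3(BJ)/def2-SVP, 5.9 eV, are about the same.

That leaves the energies. What follows is electronic energy at ωB97X-D/def2-TZVP on geometries from B3LYP-D3(BJ)/def2-SVP in the gas phase wherever nothing else is named, with each barrier counted from the separated molecules. What does it cost to bend each partner into its shape at the saddle point? The electronic distortion energy of partner A at B3LYP-D3(BJ)/def2-SVP in the gas phase, 9.7 kcal/mol, and that of partner B, 9.4 kcal/mol, are about the same. Facing that cost stands an electronic interaction energy of -17.2 kcal/mol between the two distorted partners at the transition state at B3LYP-D3(BJ)/def2-SVP in the gas phase. Across the whole step, the calculation has a reaction energy of -46.3 kcal/mol in electronic energy between the separate, relaxed molecules of the two sides at ωB97X-D/def2-TZVP//B3LYP-D3(BJ)/def2-SVP in the gas phase. And how high is the barrier itself? In the calculation, on the geometries optimised at B3LYP-D3(BJ)/def2-SVP, the saddle point's and those of the minima on both sides, the barrier in electronic energy above the separated molecules in the gas phase comes to 7.9 kcal/mol at B3LYP-D3(BJ)/def2-TZVP, 4.3 kcal/mol at M06-2X/6-31G(d), 6.3 kcal/mol at PBE0-D3(BJ)/def2-TZVP and 10.6 kcal/mol at ωB97X-D/def2-TZVP. The blind forecast of 17.0 kcal/mol for the barrier in electronic energy above the separated molecules at ωB97X-D/def2-TZVP//B3LYP-D3(BJ)/def2-SVP in the gas phase came out 6.4 kcal/mol too high.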